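Look at what sits on the reacting atoms of this reaction as drawn: `Fc1ccc([C:4]#[N+:8][O-:6])cc1.COC(=O)[C:9]#[C:1]C(F)(F)F>>COC(=O)[c:9]1[o:6][n:8][c:4](-c2ccc(F)cc2)[c:1]1C(F)(F)F`. As drawn, from left to right, this step is a 1,3-dipolar cycloaddition of a nitrile oxide to an alkyne. What does the nitrile oxide bring? Its carbon, C4, bears a benzene ring with a fluorine atom para to C4. C4 is triple-bonded to N8, which carries a formal positive charge, and N8 is bonded to O6, which carries a formal negative charge. O6 is the end of the molecule and bears no further group. And the alkyne? Its two carbons, C9 and C1, are joined by a triple bond, and each bears one group: C9 the methyl ester group, attached through the carbonyl carbon, and C1 the trifluoromethyl group. You are looking at two different groups on the alkyne carbons and two different ends on the nitrile oxide, C4 and O6. Which end meets which carbon? As drawn, C4 meets C1 and O6 meets C9. Two bonds form: C4-C1 and O6-C9. At the saddle point, the five reacting atoms form a ring. What is new in the product? It holds a five-membered ring of C4, C1, C9, O6 and N8. C4-N8 and C1-C9, each drawn as a triple bond on the left, are ring bonds on the right. C9 now bears O6 and the ester group, C1 bears C4 and the trifluoromethyl group, and no formal charge stands on N8 or O6. Barriers from the separated molecules, in electronic energy, in the gas phase, on geometries optimised at B3LYP-D3(BJ)/def2-SVP. -3.7 kcal/mol: by so much this step's barrier moves from M06-2X/def2-TZVP, 12.7 kcal/mol, to ωB97M-V/def2-TZVP, 9.0 kcal/mol. That move has a median of -3.0 kcal/mol in its class (117 steps computed alike) and runs from -3.8 kcal/mol to -1.5 kcal/mol in eight of ten: this step lies inside that span. What to allow for on a next step of this class computed alike: 1.5 kcal/mol around the barrier at M06-2X/def2-TZVP with the class's median added, as in eight of ten or more of these steps. This step's own sum, 9.7 kcal/mol, misses its barrier at ωB97M-V/def2-TZVP by 0.7 kcal/mol: within the allowance; with nothing added the two barriers lie 3.7 kcal/mol apart; this step is one of the 117 steps counted.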